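What is the barrier of this step, when one saddle point seems to come with several numbers?

Start with the drawing: `C/[CH:4]=[CH:8]/[CH:9]=[CH:5]/Cl.Fc1cccc(C[CH:1]=[O:2])c1>>C[C@@H:4]1[CH:8]=[CH:9][C@H:5](Cl)[C@@H:1](Cc2cccc(F)c2)[O:2]1`. C4 carries a methyl group and C5 carries a chlorine. C1 is the aldehyde carbon, with a methylene link to a fluorinated phenyl ring, and O2 is its oxygen. C5-C1 and C4-O2 form, so a six-membered ring closes. C1-O2, C4-C8 and C5-C9 drop to single bonds, and C9-C8 rises to a double bond.

The step drawn here, read from left to right, is a hetero-Diels-Alder reaction of a diene with a heterodienophile.

The forecaster reasoned that an aliphatic aldehyde without acid activation would be a weak partner. It reasoned that a simple alkyl-substituted diene would lack strong activation too. The forecaster thought that the methyl group, the chlorine and the benzyl group around the forming ring would add to the cost. It also thought that curling the diene out of its extended form would cost energy. For the overall energy, the forecaster judged that trading two pi bonds for two sigma bonds would release energy. It reasoned that the strong carbonyl pi bond and the moderately strong new carbon-oxygen bond would make the gain smaller than in all-carbon cycloadditions. Lost diene conjugation and the three substituents should reduce the gain further.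

Now for energies: here the level is ωB97M-V/def2-TZVP//B3LYP-D3(BJ)/def2-SVP in the gas phase, energies are told in electronic energy and a barrier is measured from the separated molecules, save where something else is named. The calculation gives a barrier that comes to 20.2 kcal/mol above the separated molecules, in electronic energy at ωB97M-V/def2-TZVP//B3LYP-D3(BJ)/def2-SVP in the gas phase.

The blind forecast of 32.0 kcal/mol for the barrier in electronic energy above the separated molecules at ωB97M-V/def2-TZVP//B3LYP-D3(BJ)/def2-SVP in the gas phase lies 11.8 kcal/mol over the calculated value.

The two partners also form a complex at the reactant end of the path, and that minimum is a second starting point. From there the saddle point stands at a barrier that comes to 24.3 kcal/mol above the complex of the two partners, in electronic energy at ωB97M-V/def2-TZVP//B3LYP-D3(BJ)/def2-SVP in the gas phase. The level used for the geometries has its own gap between these two zeros.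

Counted from the complex of the two partners the barrier in electronic energy at B3LYP-D3(BJ)/def2-SVP in the gas phase is 7.6 kcal/mol higher than counted from the separated molecules. One caution: in a basis of this size each partner borrows the other's basis functions once the two are close, which lowers the complex and the transition state by a few kcal/mol against the separated molecules (basis-set superposition).

Next, keep the geometries and change only the method.

On the geometries optimised at B3LYP-D3(BJ)/def2-SVP, the saddle point's and those of the minima on both sides, the barrier in electronic energy above the separated molecules in the gas phase comes to 13.6 kcal/mol at B3LYP-D3(BJ)/def2-SVP, 18.5 kcal/mol at M06-2X/6-311+G(d,p), 12.1 kcal/mol at PBE0-D3(BJ)/def2-SVP and 20.2 kcal/mol at ωB97M-V/def2-TZVP. Taken one at a time, set against B3LYP-D3(BJ)/def2-SVP, M06-2X/6-311+G(d,p)//B3LYP-D3(BJ)/def2-SVP raises the barrier, counted from the separated molecules, by 4.9 kcal/mol; both barriers are in electronic energy in the gas phase. Likewise, set against B3LYP-D3(BJ)/def2-SVP, PBE0-D3(BJ)/def2-SVP//B3LYP-D3(BJ)/def2-SVP lowers the barrier, counted from the separated molecules, by 1.5 kcal/mol; both barriers are in electronic energy in the gas phase.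

Where does the step lead? The path ends with a reaction energy of -26.3 kcal/mol between the minima at the two ends of the path, in electronic energy at ωB97M-V/def2-TZVP//B3LYP-D3(BJ)/def2-SVP in the gas phase. The free molecules show a reaction energy of -30.5 kcal/mol between the separate, relaxed molecules of the two sides, in electronic energy at ωB97M-V/def2-TZVP//B3LYP-D3(BJ)/def2-SVP in the gas phase. For this end point, the blind forecast of -13.0 kcal/mol for the reaction energy in electronic energy between the separate, relaxed molecules of the two sides at ωB97M-V/def2-TZVP//B3LYP-D3(BJ)/def2-SVP in the gas phase lies 17.5 kcal/mol over the calculated value.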